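Question: follow the ring opening of `[H]/[C-]=C1\CCC(C)(C)[N+]1=C` to `C=NC(=C)CCC(=C)C` along its computed path and say where the transition state lies, in what sequence the bonds change, and how high the barrier is.

Answer. With labels, the reaction is `[H]/[C-:2]=C1\CC[C:1](C)([CH3:4])[N+:6]1=C>>C=[N:6]C(CC[C:1](C)=[CH2:4])=[CH2:2]`. The reactant is a five-membered ring that holds one nitrogen atom. N6 carries the formal positive charge and a methylene group joined to it by a double bond outside the ring. On one side N6 is bonded to C1, a ring carbon with two methyl groups; one of these methyl carbons is C4, and H4 is one of its hydrogens. On the other side N6 is bonded to a ring carbon that carries an exocyclic double bond to C2. C2 bears one hydrogen and the formal negative charge. Two ring methylene groups link C1 to that carbon.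

The product is an open chain. C2-H4 forms, and C2 becomes a terminal methylene carbon. C4-H4 breaks. C1-N6 breaks, and with it the ring opens. C1-C4 rises to a double bond. The formal charges of the reactant are gone in the product as drawn.

Three things are open. Where on the path does the transition state lie? Does the ring bond go along with the transfer of the hydrogen, or in a sequence? How high is the barrier?

Two conventions come before any number. For what follows, the level is B3LYP-D3(BJ)/def2-SVP in the gas phase and the energies are given in electronic energy, unless something else is named; a barrier is counted from the minimum at the reactant end of the path. Also, the bond orders are of Wiberg's kind, in the IAO basis.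

Begin at the top of the path and look at where H4 stands between its two carbons and at the length of the ring bond from C1 to nitrogen: at 40% of the stretch of the path in which the bonds change the electronic energy at B3LYP-D3(BJ)/def2-SVP in the gas phase is 42.3 kcal/mol above the minimum at the reactant end of the path, with C2-H4 at 1.33 Å (bond order 0.56), C4-H4 at 1.53 Å (0.39), C1-N6 at 1.63 Å (0.72). This point is the saddle point itself, as the transition state comes at 40% of the stretch of the path in which the bonds change.

Now the sequence. The two bonds to H4 are one matter and the ring bond is another. In the calculation, along the path C1-N6 lags behind C2-H4, and along the path C1-N6 lags behind C4-H4.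

The place to look next is the far end of the stretch, with attention on the distance between C1 and N6 and on the hydrogen now at C2: at 99% of the stretch of the path in which the bonds change the electronic energy at B3LYP-D3(BJ)/def2-SVP in the gas phase is 5.5 kcal/mol below the minimum at the reactant end of the path, with C2-H4 at 1.09 Å (bond order 0.96), C4-H4 at 2.88 Å (0.00), C1-N6 at 2.09 Å (0.14).

The height remains. The path's own level yields a barrier of 42.3 kcal/mol in electronic energy above the minimum at the reactant end of the path at B3LYP-D3(BJ)/def2-SVP in the gas phase. A single-point energy on the same geometries comes out as a barrier of 46.3 kcal/mol in electronic energy above the minimum at the reactant end of the path at ωB97M-V/def2-TZVP//B3LYP-D3(BJ)/def2-SVP in the gas phase.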